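Right, the drawing. I write the step out: `COC(=O)C[NH2+:9][BH3-:3].c1coc(C[CH:1]=[O:6])n1>>COC(=O)C[NH:9][BH2:3].c1coc(C[CH2:1][OH:6])n1`. I read the left side. In the amine borane, N9 bears a formal plus charge and B3 a formal minus charge. N9 carries two hydrogens, H9 among them. B3 carries three hydrogens, H3 among them. A methylene group joins N9 to the ester group. In the other molecule, C1 is the carbon of the carbonyl group, double-bonded to O6, and C1 carries one hydrogen. A second methylene group joins C1 to a ring. That ring has five atoms, with one oxygen and one nitrogen.

The step drawn here, read from left to right, is a transfer of two hydrogens from an amine borane to a carbonyl group.

I list the changes. H9-O6 forms. H3-C1 forms. H9-N9 breaks. B3-H3 breaks. So H9 goes from N9 to O6, and H3 goes from B3 to C1. C1-O6 drops to a single bond. On the right, N9 is formally neutral and carries one hydrogen, and B3 is formally neutral and carries two. C1 now carries two hydrogens, the former H3 among them, and O6 carries the former H9. Two groups stay untouched as drawn: the ester group and the ring. I take that as settled and go on.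

Two things stay open for me: the place of the transition state on the path and its height. For the walk along the path I fix my terms. By bond order is meant the Wiberg bond order in the IAO basis, by charge the IAO charge. Energies are given in electronic energy at B3LYP-D3(BJ)/def2-SVP in the gas phase and a barrier is counted from the complex of the two partners, unless something else is named.

I take H9, H3 and their four bonds. The point at 4% of the stretch of the path in which the bonds change has an electronic energy at B3LYP-D3(BJ)/def2-SVP in the gas phase of 4.4 kcal/mol above the complex of the two partners, with 1.76 Å for H9-O6 (bond order 0.07), 2.14 Å for H3-C1 (0.05), 1.03 Å for H9-N9 (0.81), 1.23 Å for B3-H3 (0.91).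

Where does the transition state lie? The transition state is reached at 52% of the stretch of the path in which the bonds change. How far have the bond changes come there? Judged by how far the bond changes have come at the transition state, 43% on average (under 40% early, over 60% late), the transition state is central; the per cent of the stretch says where it lies on the way, which is another measure. How high does it stand? The calculation gives an 11.9 kcal/mol barrier at B3LYP-D3(BJ)/def2-SVP in the gas phase, in electronic energy, above the complex of the two partners. Beside it stands a 15.8 kcal/mol barrier at ωB97M-V/def2-TZVP//B3LYP-D3(BJ)/def2-SVP in the gas phase, in electronic energy, above the complex of the two partners. The path runs in one stage.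

I return to H9 and H3 and the same four bonds. The point at 100% of the stretch of the path in which the bonds change has an electronic energy at B3LYP-D3(BJ)/def2-SVP in the gas phase of 8.8 kcal/mol below the complex of the two partners, with 0.98 Å for H9-O6 (bond order 0.80), 1.11 Å for H3-C1 (0.89), 1.90 Å for H9-N9 (0.07), 1.98 Å for B3-H3 (0.05). The path goes on beyond the point at 100% of that stretch: the energy there is still 10.9 kcal/mol above the minimum at the product end of the path. The calculation puts the whole step at a reaction energy of -19.7 kcal/mol at B3LYP-D3(BJ)/def2-SVP in the gas phase, in electronic energy, between the minima at the two ends of the path.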